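`CC[C@@:2]1(F)[CH:4]=[CH:1][C:9]1=O`

A: On C2 sit a fluorine and an ethyl group, so C2 carries no hydrogen. Next to it stand C4, with one hydrogen, and C9, the carbonyl carbon with its oxygen. C1 also has one hydrogen. It lies between C4 and C9 and is double-bonded to C4.

B: What does that make as a whole?

A: A four-membered ring, `CC[C@@:2]1(F)[CH:4]=[CH:1][C:9]1=O`.

B: And what is drawn on the right?

A: An open chain, `CC/[C:2](F)=[CH:4]/[CH:1]=[C:9]=O`. The fluorine and the ethyl group still stand on C2, and the oxygen still stands on C9.

B: Which bonds have to change, then?

A: C9-C2 breaks. C2-C4 rises to a double bond. C9-C1 rises to a double bond. C1-C4 drops to a single bond.

The step drawn here, read from left to right, is an electrocyclic ring opening of a cyclobutenone to a vinylketene.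

B: What would one expect from the groups on C2?

A: The forecaster reasoned that the fluorine lone pairs would stabilize partial positive character at C2. The forecaster argued that the carbon-fluorine bond would weaken the neighbouring carbon-carbon bond through its polarization. The ethyl group should add weak donation.

B: And the carbonyl end?

A: The forecaster reasoned that the oxygen would help by taking electron density into the nascent ketene. All of this should lower the barrier.

B: What about the energy of the whole step?

A: The forecaster expected the opening of the ring to give a strong driving force and an exothermic step.

B: Where should the transition state lie on such a path?

A: The forecaster concluded that the transition state should be early and come before the ring is fully open.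

B: Could an intermediate or a plateau appear on the way?

A: The forecaster pictured bond stretching and rotation of the C2 terminus as one concerted process, and it expected a path in one stage.

B: Now the calculation. What does C9-C2 look like along the path?

A: What follows is electronic energy at B3LYP-D3(BJ)/def2-SVP in the gas phase wherever nothing else is named, with each barrier counted from the minimum at the reactant end of the path. The bond orders are of Wiberg's kind, in the IAO basis. At 49% of the stretch of the path in which the bonds change the electronic energy at B3LYP-D3(BJ)/def2-SVP in the gas phase is 31.8 kcal/mol above the minimum at the reactant end of the path, with C9-C2 at 2.02 Å (bond order 0.53).

B: At what point on the path is that bond half changed?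

A: C9-C2 is half changed at 54% of the stretch of the path in which the bonds change.

B: And where is the top of the climb?

A: The transition state lies at 60% of that stretch.

B: How high is it?

A: In the calculation the climb comes out as a 33.7 kcal/mol barrier in electronic energy above the minimum at the reactant end of the path at B3LYP-D3(BJ)/def2-SVP in the gas phase. Beside it stands a 37.5 kcal/mol barrier in electronic energy above the minimum at the reactant end of the path at ωB97M-V/def2-TZVP//B3LYP-D3(BJ)/def2-SVP in the gas phase.

B: How does the forecast stand now?

A: On the height, the blind forecast of 27.0 kcal/mol for the barrier in electronic energy above the minimum at the reactant end of the path at B3LYP-D3(BJ)/def2-SVP in the gas phase lies 6.7 kcal/mol under the calculated value. As to the place of the top, the blind forecast that the transition state would be early does not hold: judged by how far the bond changes have come, the transition state is central. The forecast that the path would run in one stage holds: the path runs in one stage.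

B: What is there to look at beyond the top?

A: C9-C2 once again. At 95% of the stretch of the path in which the bonds change the electronic energy at B3LYP-D3(BJ)/def2-SVP in the gas phase is 20.8 kcal/mol above the minimum at the reactant end of the path, with C9-C2 at 2.40 Å (bond order 0.12).

B: What remains from there?

A: At 95% of that stretch the path is not yet at its end: the energy there lies 29.9 kcal/mol above the minimum at the product end of the path. The step has a reaction energy of -9.1 kcal/mol in electronic energy between the minima at the two ends of the path at B3LYP-D3(BJ)/def2-SVP in the gas phase.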